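`Cc1ccc(N=[C:1]=[N:4]C)cc1.C[C:5](=[O:7])[OH:8]>>Cc1ccc(/N=[C:1](/[NH:4]C)[O:7][C:5](C)=[O:8])cc1`

`C[N:4]=[C:1]=Nc1ccccc1F.C[C:5](=[O:7])[OH:8]>>C[NH:4]/[C:1](=N/c1ccccc1F)[O:7][C:5](C)=[O:8]`

Taken from left to right as drawn, each of the two reactions is an addition of a carboxylic acid to a carbodiimide over a ring of six, giving the O-acylisourea.

One thing separates the two reactions: the aryl ring on the nitrogen that carries no label, a 4-methylphenyl ring in the 4-methylphenyl member and a 2-fluorophenyl ring in the 2-fluorophenyl member. The rest of the account holds for both members. On the left-hand side stand two molecules, the carbodiimide and acetic acid. In the carbodiimide, C1 is the central carbon, with N4, which bears a methyl group, on one side and the aryl-bearing nitrogen on the other. In the acid, C5 carries the doubly bonded O7 and the hydroxyl oxygen O8, and O8 holds H8. On the right-hand side stands one molecule, the O-acylisourea. It has two bonds that the left-hand side lacks: N4-H8 and C1-O7. The O8-H8 bond is gone. N4-C1 drops to a single bond, O7-C5 drops to a single bond, and C5-O8 rises to a double bond.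

On each side the aryl ring sits on the unlabelled nitrogen. That nitrogen is next to C1, and the ring stands one atom further off. In the 4-methylphenyl member the methyl group is on the ring carbon opposite the one bonded to that nitrogen. In the 2-fluorophenyl member the fluorine is on the ring carbon directly beside it.

A reaction energy is, for both members, the difference between the separate, relaxed molecules of the two sides, left-hand side subtracted from right-hand side; only the medium changes; the reaction energies stay electronic and at B3LYP-D3(BJ)/def2-SVP; the four numbers rest on the structures optimised in the gas phase; lower means more negative or less positive, and a lower member is named only where the two differ by more than 1.0 kcal/mol.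

For the reaction energy in the gas phase the calculation returns -20.7 kcal/mol for the 4-methylphenyl member and -22.3 kcal/mol for the 2-fluorophenyl member; the difference comes to 1.6 kcal/mol, and the lower value belongs to the 2-fluorophenyl member.

Taken in a conductor-like polarizable continuum model of acetonitrile, the reaction energy is -17.7 kcal/mol in the 4-methylphenyl member's case and -19.2 kcal/mol in the 2-fluorophenyl member's; the two differ by 1.5 kcal/mol, with the 2-fluorophenyl member the lower.

The difference, the 2-fluorophenyl member's reaction energy less the 4-methylphenyl member's, is what a formal exchange would cost or give: the 2-fluorophenyl member's reaction forwards together with the 4-methylphenyl member's backwards.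

Between the gas phase and the conductor-like model of acetonitrile the shifts in reaction energy are +3.0 kcal/mol for the 4-methylphenyl member, +3.1 kcal/mol for the 2-fluorophenyl member; the difference was -1.6 kcal/mol and becomes -1.5 kcal/mol: a change of 0.1 kcal/mol.

From 38 reactions of this class 38 pairs were formed and counted: the median shift of a reaction energy is 3.5 kcal/mol in size, the median change of a difference 0.2 kcal/mol; eight in ten differences change by 0.5 kcal/mol or less; for the 11 pairs that can be ranked in the gas phase, the ranking in the conductor-like model of acetonitrile is the same in 11, reversed in none and too close to call in none; this pair was itself counted for the class.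

If a further pair from the class is to be judged, take the difference in the conductor-like model of acetonitrile to be its value in the gas phase: within 0.5 kcal/mol of that value eight times out of ten; the ranking is kept in 11 of 11 ranked pairs; one reaction energy alone shifts by 3.5 kcal/mol in the median, at least double the 0.2 kcal/mol of a difference; what is measured is the change of medium, not the error of the continuum model.

The rule, applied to this pair, misses by 0.1 kcal/mol, within the 0.5 kcal/mol allowed; in the gas phase as in the conductor-like model of acetonitrile, the lower reaction energy belongs to the 2-fluorophenyl member.

How often such an estimate holds was counted on some computed cases of the class; for further cases it may hold less often.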